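Notes to self, reading the drawing first. On the alkyne `[CH:2]#[C:3]CC(=O)OCC`, C2 is the terminal carbon and carries one hydrogen; C3 carries a methylene group, and that methylene is attached to the carbonyl carbon of an ethyl ester. On the azomethine ylide `[CH2:9]=[NH+:7][CH2-:5]`, the two carbon ends, C9 and C5, are methylene ends with two hydrogens each, and N7 between them has one hydrogen. C9 is double-bonded to N7, the formal plus charge sits on N7, and the formal minus charge sits on C5. The whole step as drawn: `[CH2:9]=[NH+:7][CH2-:5].CCOC(=O)C[C:3]#[CH:2]>>CCOC(=O)C[C:3]1=[CH:2][CH2:9][NH:7][CH2:5]1`. The step drawn here, read from left to right, is a 1,3-dipolar cycloaddition of an azomethine ylide to an alkyne. The product `CCOC(=O)C[C:3]1=[CH:2][CH2:9][NH:7][CH2:5]1` is a neutral molecule with a ring of five atoms, one of them nitrogen, and the ester side chain is attached to that ring. Two bonds form: C9-C2 joins the ylide end that was double-bonded to N7 to the terminal alkyne carbon, and C5-C3 joins the end drawn with the minus charge to the alkyne carbon with the side chain. No bond breaks in the drawing. C9-N7 drops to a single bond. C2-C3, drawn triple in the alkyne, is drawn double in the product, as the one double bond of the ring.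

The energies are electronic, in the gas phase; by reaction energy is meant the difference between the separate, relaxed molecules of the two sides; the geometries come from B3LYP-D3(BJ)/def2-SVP and stay the same at both levels. For this step the calculation gives a reaction energy of -79.4 kcal/mol at B3LYP/def2-SVP and of -85.2 kcal/mol at B3LYP-D3(BJ)/def2-SVP; the shift is -5.8 kcal/mol. Over 482 counted steps of this class, the shift has a median of -7.4 kcal/mol, eight of ten from -9.2 kcal/mol to -6.0 kcal/mol; this step is among those counted and lies over that span. On a further step of the class, the reaction energy at B3LYP-D3(BJ)/def2-SVP is estimated as the one at B3LYP/def2-SVP less 7.4 kcal/mol, usually to within 1.8 kcal/mol, that span's farthest reach from its median; what the margin covers is the shift's spread among the counted steps, not the error of either level. Applied to this step, the rule turns -79.4 kcal/mol into -86.8 kcal/mol (less 7.4 kcal/mol), against -85.2 kcal/mol at B3LYP-D3(BJ)/def2-SVP; the difference, 1.6 kcal/mol, is inside the margin; since the margin is the span's longer side, a step beyond the end nearer the median can still lie inside it.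

How often such an estimate holds was counted on some computed cases of the class; for further cases it may hold less often.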